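`CO[c:7]1[cH:1][cH:5]o[cH:9]1.C[CH:4]=[O:6]`

The ring in which the bonds change has six atoms: C9, C7, C1 and C5 of a furan, with C4 and O6 of acetaldehyde. The whole reaction is drawn as `CO[c:7]1[cH:1][cH:5]o[cH:9]1.C[CH:4]=[O:6]>>CO[C:7]1=[CH:1][C@@H:5]2O[C@H:9]1[C@@H:4](C)[O:6]2`.

The furan is `CO[c:7]1[cH:1][cH:5]o[cH:9]1`, a five-membered ring of four carbons and one oxygen. That ring oxygen carries no label and stands between C5 and C9. C7 bears a methoxy group, attached through the methoxy oxygen, while C9, C1 and C5 each bear one hydrogen. C9 is thus the ring carbon directly beside the methoxy-bearing C7, and C5 is separated from C7 by C1. The aldehyde is `C[CH:4]=[O:6]`: C4 carries a methyl group and a hydrogen and is doubly bonded to O6.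

Two bonds form. C9-C4 forms between the furan carbon beside C7 and the carbonyl carbon, and C5-O6 forms between the other carbon attached to the ring oxygen and the carbonyl oxygen. In the same step, C7-C1 rises to a double bond, C9-C7 drops to a single bond, C1-C5 drops to a single bond, and C4-O6 drops to a single bond. The approach of the two molecules is exo.

The product is `CO[C:7]1=[CH:1][C@@H:5]2O[C@H:9]1[C@@H:4](C)[O:6]2`, a bridged bicycle with seven ring atoms. C5 and C9 are its bridgeheads, and three bridges link them: the former furan oxygen alone, the pair C7 and C1, and the pair C4 and O6. C5 now carries two oxygens, the former furan oxygen and O6, and is an acetal carbon. The methoxy group remains on C7, at one end of the carbon-carbon double bond of the bicycle, with C1 at the other end. The methyl group remains on C4, which now also bears a hydrogen, O6 and C9. As drawn, C4, C5 and C9 are stereocentres.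

A card of this reaction's class is counted over 32 reactions that we have computed ourselves, each with a path that joins its two ends; each is, as drawn, a hetero-Diels-Alder reaction of a diene with a heterodienophile; all of them are computed here along the path that takes the exo approach, and pair a furan with an aliphatic aldehyde. Energies are electronic energies at ωB97M-V/def2-TZVP//B3LYP-D3(BJ)/def2-SVP in the gas phase; a barrier counts from the separated molecules. On the card the middle eight tenths of the barriers run from 15.7 kcal/mol to 29.3 kcal/mol, around a median of 26.4 kcal/mol. Tried on its own members, each left out in turn, the median of the others misses the calculated barrier by 4.7 kcal/mol on the mean; 38% of these estimates lie within two kcal/mol. This reaction's own estimate, made without it, is 26.5 kcal/mol. Computed for this reaction itself, the barrier is 20.9 kcal/mol. Against the card's middle eight tenths this barrier lies inside the span. At 5.6 kcal/mol too high, the estimate's miss is larger than the card's mean error of 4.7 kcal/mol. At the saddle point, for C9-C4 eight of ten of the card's reactions have 1.82 Å to 1.96 Å, the card estimates 1.87 Å, and the calculation gives 1.84 Å; for C5-O6 eight of ten of the card's reactions have 1.90 Å to 2.10 Å, the card estimates 2.01 Å, and the calculation gives 2.08 Å. As judged by how far its bonds have changed, the saddle point is central.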